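Notes to self on the ring closure `C=[C:5](/[CH:4]=[CH:2]/C)[N:8](C)N>>C=[C:5]1[CH-:4][C@H:2](C)[N@+:8]1(C)N`. Reading the reactant `C=[C:5](/[CH:4]=[CH:2]/C)[N:8](C)N` as drawn: C5 carries three things, namely a terminal methylene group through a double bond, the nitrogen N8, and the carbon C4. C4 is double-bonded to C2, and C2 ends in a methyl group. N8 has a methyl group and an amino group besides its bond to C5.

In the product `C=[C:5]1[CH-:4][C@H:2](C)[N@+:8]1(C)N` the bond N8-C2 forms. N8 is then drawn with a formal positive charge and C4 with a formal negative charge. C4-C2 drops to a single bond. The methylene group on C5 stays drawn as a double bond. C2 and N8 both become stereocentres. At the saddle point the reacting atoms N8, C5, C4 and C2 form a ring of four atoms.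

Neutral reactant, product with separated formal charges. How high is the climb to the saddle point, and where does the product minimum lie against the reactant minimum? And how much do these numbers move when the level changes while the geometries stay as they were found?

Convention for everything below: the level is B3LYP-D3(BJ)/def2-SVP in the gas phase and the energies are given in electronic energy, unless something else is named; a barrier is counted from the minimum at the reactant end of the path.

For the geometry's own level the calculation gives a 62.4 kcal/mol barrier in electronic energy above the minimum at the reactant end of the path at B3LYP-D3(BJ)/def2-SVP in the gas phase. The product end comes out with a reaction energy of 52.1 kcal/mol in electronic energy between the minima at the two ends of the path at B3LYP-D3(BJ)/def2-SVP in the gas phase.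

Next functional, as single points on the same structures. Here the calculation gives a 63.7 kcal/mol barrier in electronic energy above the minimum at the reactant end of the path at M06-2X/def2-TZVP//B3LYP-D3(BJ)/def2-SVP in the gas phase. Against the starting level, going from B3LYP-D3(BJ)/def2-SVP to M06-2X/def2-TZVP//B3LYP-D3(BJ)/def2-SVP, in electronic energy in the gas phase, raises the barrier, counted from the minimum at the reactant end of the path, by 1.2 kcal/mol. For the product end the result is a reaction energy of 49.6 kcal/mol in electronic energy between the minima at the two ends of the path at M06-2X/def2-TZVP//B3LYP-D3(BJ)/def2-SVP in the gas phase.

Third functional, again as single points. The calculation gives a 62.5 kcal/mol barrier in electronic energy above the minimum at the reactant end of the path at ωB97M-V/def2-TZVP//B3LYP-D3(BJ)/def2-SVP in the gas phase. The product end comes with a reaction energy of 49.2 kcal/mol in electronic energy between the minima at the two ends of the path at ωB97M-V/def2-TZVP//B3LYP-D3(BJ)/def2-SVP in the gas phase. As for the barrier's shift, going from B3LYP-D3(BJ)/def2-SVP to ωB97M-V/def2-TZVP//B3LYP-D3(BJ)/def2-SVP, in electronic energy in the gas phase, moves the barrier, counted from the minimum at the reactant end of the path, by 0.0 kcal/mol, which counts as about the same.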